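The propyl member, `CCC/[C:2](=[N:3]\C)[O:5][c:1]1ccccc1>>CCC[C:2]([N:3](C)[c:1]1ccccc1)=[O:5]`, and the 4-chlorophenyl member, `C/[N:3]=[C:2](\c1ccc(Cl)cc1)[O:5][c:1]1ccccc1>>C[N:3]([C:2](c1ccc(Cl)cc1)=[O:5])[c:1]1ccccc1`.

Each of the two reactions drawn here, read from left to right, is a Chapman rearrangement.

The single change between the two structures is the group on C2: a propyl chain in the propyl member, a 4-chlorophenyl ring in the 4-chlorophenyl member. Everything else as drawn is the same. Each reactant is an imidate. C2 has a double bond to N3 and a single bond to O5; N3 carries a methyl group; O5 is joined to an unsubstituted phenyl ring through its ring carbon C1. The propyl chain is joined to C2 through its end carbon. The chlorine of the 4-chlorophenyl ring sits on the ring carbon opposite the one joined to C2. In both reactions C1-N3 forms and C1-O5 breaks, so the phenyl ring stands on O5 on the left and on N3 on the right. As drawn, O5-C2 rises to a double bond and C2-N3 drops to a single bond. The changed group sits next to the reacting atoms: C2 keeps its three neighbours, and two of those neighbours, N3 and O5, are the atoms that gain and lose a bond to C1. Each product is a tertiary amide: C2 is the carbonyl carbon with O5 as its oxygen, still bearing the propyl chain or the 4-chlorophenyl ring, and N3 carries the methyl group, the phenyl ring and C2.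

One set of geometries, from B3LYP-D3(BJ)/def2-SVP, serves both kinds of energy, and the harmonic frequencies come from there too; for either member a barrier is the height above the reactant at its lowest located minimum; a gap is called only where it is larger than 1.0 kcal/mol; all barriers here come from one level, B3LYP-D3(BJ)/def2-SVP, in the gas phase; the free energies are for 298.15 K, each molecule taken as an ideal gas at 1 atm.

The barriers in electronic energy are 40.9 kcal/mol for the propyl member and 39.6 kcal/mol for the 4-chlorophenyl member: the 4-chlorophenyl member has the lower one, by 1.3 kcal/mol.

The propyl member comes to a barrier of 39.1 kcal/mol in free energy, the 4-chlorophenyl member to one of 38.7 kcal/mol: 0.4 kcal/mol apart, and so too close to call.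

The change from electronic energy to free energy moves the propyl member's barrier by -1.8 kcal/mol and the 4-chlorophenyl member's by -0.9 kcal/mol; taken as the 4-chlorophenyl member's barrier less the propyl member's, the gap is -1.3 kcal/mol in electronic energy and -0.4 kcal/mol in free energy, a move of 0.9 kcal/mol.

For the 178 pairs counted in this class, which 132 reactions make up, barriers move by 1.0 kcal/mol in the median, gaps by 0.5 kcal/mol, each taken without its sign; in eight of ten pairs the gap moves by 0.9 kcal/mol at most; of the 99 pairs whose gap is called in electronic energy, the order is kept in free energy by 79, turned round by none and too close to call for 20; this pair is one of those counted.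

Where a further pair of the class comes in, the estimate of the gap in free energy is the gap in electronic energy, to within 0.9 kcal/mol in eight cases of ten; against a gap's 0.5 kcal/mol, a barrier's own median move is 1.0 kcal/mol: twice as much or more; what is counted is how the change of the kind of energy carries through a pair, not the error of the harmonic treatment.

Here the gap moves by 0.9 kcal/mol and so lies within the 0.9 kcal/mol that eight of ten keep; the 4-chlorophenyl member has the lower barrier in electronic energy; in free energy the two are too close to call.

How often such an estimate holds was counted on some computed cases of the class; for further cases it may hold less often.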